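`CN(C)[C:5](=[S:4])[O:9][CH2:1]/[CH:8]=[CH:3]/C#N`

Six atoms make up the ring in which the bonds change: S4, C5, O9, C1, C8, C3, and back to S4. The reaction as drawn: `CN(C)[C:5](=[S:4])[O:9][CH2:1]/[CH:8]=[CH:3]/C#N>>CN(C)[C:5]([S:4][C@@H:3](C#N)[CH:8]=[CH2:1])=[O:9]`. As drawn, from left to right, this step is a [3,3] rearrangement of an O-allylic thiono compound to the S-allylic thiolo compound, drawn as one step.

What has to happen, straight from the drawing: S4-C3 forms and O9-C1 breaks. Around the ring, C5-O9 rises to a double bond, S4-C5 drops to a single bond, C1-C8 rises to a double bond and C8-C3 drops to a single bond. Substituents to keep in view: C3 carries the cyano group, C5 carries the dimethylamino group, and C1 is a methylene end.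

Open questions. How long are the two bonds at the saddle point? How far has each one moved, and where does the transition state lie between the two ends? Which way does charge shift between sulfur and oxygen? How high is the climb, and where does the step end?

Lengths next. The starting structure has O9-C1 at 1.43 Å at the reactant end of the path. The optimised saddle point, a chair, has 2.56 Å for S4-C3 and 1.91 Å for O9-C1 at the transition state. On the other side comes S4-C3 at 1.86 Å at the product end of the path.

Now progress along the path. By bond order is meant the Wiberg bond order in the IAO basis, by charge the IAO charge, at B3LYP-D3(BJ)/def2-SVP. The saddle point has an S4-C3 bond order of 0.31 at the transition state and an O9-C1 bond order of 0.41. S4-C3 has made 33% of its change in bond order, and O9-C1 has made 55% of its change in bond order. On average the two forming and breaking bonds stand at 44% of their change in bond order, and this is a central transition state. Around C5, the same structure has a C5-O9 bond order of 1.35 at the transition state and an S4-C5 bond order of 1.24. Around C8, it has a C1-C8 bond order of 1.37 and a C8-C3 bond order of 1.47. Is there an intermediate on the way? The path runs in one stage.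

For the charge question, compare each atom with itself. Sulfur: the calculation has -0.30 e on S4 at the reactant end of the path and -0.19 e on S4 at the transition state. Oxygen: it has -0.33 e on O9 at the reactant end of the path and -0.43 e on O9 at the transition state.

Then the energies. The level is M06-2X/def2-TZVP//B3LYP-D3(BJ)/def2-SVP in the gas phase, the energies are given in free energy (harmonic, 1 M) and a barrier is counted from the reactant at its lowest located minimum, unless something else is named. The climb to the saddle point comes out as a 38.5 kcal/mol barrier at M06-2X/def2-TZVP//B3LYP-D3(BJ)/def2-SVP in the gas phase, in free energy (harmonic, 1 M), above the reactant at its lowest located minimum. The step closes with a reaction energy of -5.0 kcal/mol at M06-2X/def2-TZVP//B3LYP-D3(BJ)/def2-SVP in the gas phase, in free energy (harmonic, 1 M), between the reactant and the product, each at its lowest located minimum.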